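The reactant `C#[C:8]/[C:9](=[C:1](/N)O)[NH2:4]` is an alkene, C1 doubly bonded to C9. C1 carries an amino group and a hydroxyl group. C9 carries the amino nitrogen N4 and the ethynyl group, which is attached through C8. The product `C#[C:8][C:1](N)(O)[C-:9]=[NH2+:4]` holds the same atoms in another connection: the ethynyl group now stands on C1, beside the amino and the hydroxyl group, and C9 is left with two neighbours, C1 and N4.

Comparing the two drawings gives the list of changes. C1-C8 forms. C9-C8 breaks. C1-C9 drops to a single bond, and C9-N4 rises to a double bond, with a negative formal charge drawn on C9 and a positive one on N4. The ethynyl group thus moves from one alkene carbon to its neighbour, and C1, C9 and C8 are the three reacting atoms that make up the ring at the transition state.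

Several things remain open. How high does the energy stand while C8 is held between the two carbons? Where on the way does the transition state lie? How do the lengths of the two bonds to C8 stand at given points of the path?

Two conventions are needed to follow the path. For the energies, the level is B3LYP-D3(BJ)/def2-SVP in the gas phase and the energies are given in electronic energy, unless something else is named; a barrier is counted from the minimum at the reactant end of the path. For the bonds, bond orders are Wiberg bond orders in the IAO basis and charges are IAO charges.

The place to look is C8 and its distances to C1 and to C9. In the calculation, 26% into the stretch of the path in which the bonds change, the electronic energy at B3LYP-D3(BJ)/def2-SVP in the gas phase stands at 56.1 kcal/mol above the minimum at the reactant end of the path; C1-C8 is 1.97 Å long (bond order 0.18), C9-C8 is 1.46 Å long (1.05).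

What is the shape of the whole change? According to the computed bond orders, along the path the bonds change in one stage.

Where does the top of the path lie? On the computed path, the transition state comes at 62% of the stretch of the path in which the bonds change. As for its character, judged by how far the bond changes have come, the transition state is central.

Which of the two bonds to C8 has come further there? The bond orders say that at the transition state, C1-C8 is further along than C9-C8.

Where does each of these bonds reach the midpoint of its change? For the new bond, C1-C8 is half changed at 52% of the stretch of the path in which the bonds change. For the old one, C9-C8 is half changed at 64% of that stretch.

Beyond the top the same two distances are again the thing to watch, now on the product side. There, 76% into the stretch of the path in which the bonds change, the electronic energy at B3LYP-D3(BJ)/def2-SVP in the gas phase stands at 70.8 kcal/mol above the minimum at the reactant end of the path; C1-C8 is 1.55 Å long (bond order 0.82), C9-C8 is 1.83 Å long (0.36).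

How high, finally, is the climb for this shift of the ethynyl group? The path itself has a barrier in electronic energy above the minimum at the reactant end of the path at B3LYP-D3(BJ)/def2-SVP in the gas phase that comes to 74.8 kcal/mol. A second energy evaluation on the same geometries yields a barrier in electronic energy above the minimum at the reactant end of the path at ωB97M-V/def2-TZVP//B3LYP-D3(BJ)/def2-SVP in the gas phase that comes to 73.4 kcal/mol.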